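Trifluoroacetyl member: `C[C@@:3]12C[C@H](C(=O)C(F)(F)F)[C@@H:4]([CH:6]=[N:7]1)[N:1]=[N:9]2>>C[C:3]1=[N:7][CH:6]=[CH:4][C@@H](C(=O)C(F)(F)F)C1.[N:1]#[N:9]`. Methyl member: `C[C@H]1C[C@:3]2(C)[N:7]=[CH:6][C@H:4]1[N:1]=[N:9]2>>C[C@H]1C[C:3](C)=[N:7][CH:6]=[CH:4]1.[N:1]#[N:9]`.

The pair shown is made of two reactions of a single class: each time, from left to right as drawn, a retro-Diels-Alder loss of dinitrogen from the bridged adduct of an azine and an alkene or allene.

Common to both members: the left-hand side is one bridged bicycle, with C3 and C4 as bridgeheads and a methyl group on C3. C3 and C4 are linked through N9 and N1, through N7 and C6, and through a pair of unlabelled ring carbons: a methylene bonded to C3 and a methine bonded to C4. The right-hand side is two molecules in each reaction. One is dinitrogen. The other is a six-membered ring with one nitrogen in it.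

Bonds, told once for both members: two bonds break, C3-N9 and N1-C4. C3-N7 rises to a double bond. C4-C6 rises to a double bond. C6-N7 drops to a single bond. N1-N9, double on the left, is a triple bond on the right, in the dinitrogen. The ring on the right runs C3, N7, C6, C4, then the two unlabelled carbons.

The one group that changes is the substituent on the methine carbon: a trifluoroacetyl group, attached through its carbonyl carbon, in the trifluoroacetyl member, and a methyl group in the methyl member. That carbon holds none of the bonds that change. On the left it is bonded to the bridgehead C4, and the methylene separates it from C3. On the right it is still next to C4, now a doubly bonded ring carbon, with the methylene still between it and C3.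

What is compared throughout is the electronic reaction energy in the gas phase; structures are not part of the comparison: reactants and products are those optimised at B3LYP-D3(BJ)/def2-SVP for both levels; a reaction energy is, for both members, the difference between the separate, relaxed molecules of the two sides, left-hand side subtracted from right-hand side; which member has the lower, that is the more negative, reaction energy is said only for differences above 1.0 kcal/mol.

For the reaction energy at M06-2X/def2-TZVP the calculation returns -39.7 kcal/mol for the trifluoroacetyl member and -36.9 kcal/mol for the methyl member, so that the trifluoroacetyl member lies 2.8 kcal/mol lower.

At ωB97M-V/def2-TZVP, -37.4 kcal/mol is computed as the reaction energy of the trifluoroacetyl member, -34.8 kcal/mol as that of the methyl member; the two differ by 2.6 kcal/mol, with the trifluoroacetyl member the lower.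

Run the methyl member's reaction forwards and the trifluoroacetyl member's backwards, on paper: the energy of that exchange is the methyl member's reaction energy less the trifluoroacetyl member's.

As the level changes, the trifluoroacetyl member's reaction energy shifts by +2.3 kcal/mol, the methyl member's by +2.1 kcal/mol: the difference goes from +2.8 kcal/mol to +2.6 kcal/mol, a change of 0.2 kcal/mol.

Within the class (416 counted pairs from 385 reactions), by size, reaction energies shift by 2.0 kcal/mol in the median and differences change by 0.2 kcal/mol; eight in ten differences change by no more than 0.3 kcal/mol; for the 201 pairs that can be ranked at M06-2X/def2-TZVP, the ranking at ωB97M-V/def2-TZVP is the same in 183, reversed in none and too close to call in 18; this pair is one of the pairs counted for the class.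

If a pair is a new one of this class, the difference at ωB97M-V/def2-TZVP can be put equal to the one at M06-2X/def2-TZVP, a rule that is off by 0.3 kcal/mol or less eight times out of ten; the lower member stays the lower in 183 of 201 pairs that can be ranked; for a single reaction energy the median shift is 2.0 kcal/mol: at least twice a difference's 0.2 kcal/mol; the accuracy of either level is not what these counts test.

Carried over unchanged, this pair's difference would be off by 0.2 kcal/mol, within the 0.3 kcal/mol allowed; the trifluoroacetyl member stays the lower member, at M06-2X/def2-TZVP and at ωB97M-V/def2-TZVP.

How often such an estimate holds was counted on some computed cases of the class; for further cases it may hold less often.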